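`O[CH:1]=[CH2:4].C#C[C:7](=O)[CH:3]=C`

Four reacting atoms form the ring at the saddle point: C1, C3, C4 and C7. Let us draw the partners around it. In `[CH2:4]=[CH:1]O`, C1 carries the hydroxyl group and is double-bonded to C4, the methylene end. In `C#C[C:7](=O)[CH:3]=C`, C7 is the carbonyl carbon, bonded on one side to the ethynyl group and on the other to C3, the inner carbon of the vinyl group. Now we read across to `C#C[C:7](=O)[CH2:4][CH:1](O)[CH:3]=C`. C7-C3 breaks. C1-C3 forms, which puts the vinyl group on the carbon that holds the hydroxyl group. C4-C7 forms, which joins the methylene carbon to the carbonyl carbon. C1-C4 drops to a single bond. So two bonds form and one breaks, and the two carbons of the alcohol end up between the carbonyl carbon and the vinyl group.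

We have the saddle point and the minima on both sides optimised at B3LYP-D3(BJ)/def2-SVP, and every other level is a single point on those geometries. What does the climb to this saddle point cost? And how far does that number differ from level to level? Some bookkeeping goes on the board before any energy: barriers are counted from the separated molecules; unless something else is named they are given in electronic energy, in the gas phase, at B3LYP-D3(BJ)/def2-SVP.

We begin with the shifts, and with the level that shares the basis set of the geometry's own level. In electronic energy in the gas phase, the change from B3LYP-D3(BJ)/def2-SVP to B3LYP/def2-SVP//B3LYP-D3(BJ)/def2-SVP raises the barrier, counted from the separated molecules, by 6.6 kcal/mol. Now we turn to another functional on a second basis set. In electronic energy in the gas phase, the change from B3LYP-D3(BJ)/def2-SVP to M06-2X/def2-TZVP//B3LYP-D3(BJ)/def2-SVP raises the barrier, counted from the separated molecules, by 3.9 kcal/mol. The remaining level keeps that second basis set and brings in another functional. In electronic energy in the gas phase, the change from B3LYP-D3(BJ)/def2-SVP to ωB97M-V/def2-TZVP//B3LYP-D3(BJ)/def2-SVP raises the barrier, counted from the separated molecules, by 4.0 kcal/mol.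

With the shifts on the board, we write down the barriers themselves, in the same order, opening with the geometry's own level. Our starting line carries a barrier in electronic energy above the separated molecules at B3LYP-D3(BJ)/def2-SVP in the gas phase that comes to 59.0 kcal/mol. Beneath it stands a barrier in electronic energy above the separated molecules at B3LYP/def2-SVP//B3LYP-D3(BJ)/def2-SVP in the gas phase that comes to 65.6 kcal/mol. The next line holds a barrier in electronic energy above the separated molecules at M06-2X/def2-TZVP//B3LYP-D3(BJ)/def2-SVP in the gas phase that comes to 62.9 kcal/mol. The bottom line carries a barrier in electronic energy above the separated molecules at ωB97M-V/def2-TZVP//B3LYP-D3(BJ)/def2-SVP in the gas phase that comes to 63.0 kcal/mol.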